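Notes to self on this one. Start at the reactant end of the path, with both molecules as drawn and no bond yet changing: `C[Si](C)(C)[N:6]=[N+:8]=[N-:2].C[C:7](C=O)=[CH2:3]>>C[Si](C)(C)[N:6]1[N:8]=[N:2][C@:7](C)(C=O)[CH2:3]1`. As drawn, from left to right, this step is a 1,3-dipolar cycloaddition of an azide to an alkene.

Left-hand molecule: trimethylsilyl azide, a chain of three nitrogens. N6 stands at one end of the chain and carries the silicon, and that silicon carries three methyl groups. N8 is the central nitrogen, drawn with the formal positive charge and double-bonded to both neighbours. N2 stands at the other end, drawn with the formal negative charge, and carries nothing else.

Right-hand molecule: an alkene with its double bond between C3 and C7. C3 is a methylene end, with two hydrogens and no other group. C7 has no hydrogen; it carries a methyl group and an aldehyde group. The aldehyde carbon is bonded to C7, and its carbon-oxygen double bond stands next to the double bond between C3 and C7.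

Now the bonds. N6-C3 forms, joining the nitrogen that carries silicon to the methylene end. N2-C7 forms, joining the bare end of the azide to the carbon that carries the two groups. So the substituted reacting atom of each partner is paired with the unsubstituted reacting atom of the other. These two new bonds close a ring, in the same step. As drawn, no bond breaks. C3-C7 drops to a single bond, and N6-N8 drops to a single bond. The formal charges on N8 and N2 are gone in the product as drawn.

In the product, N6 still carries the trimethylsilyl group and sits in the ring, bonded to C3. C3 keeps its two hydrogens. C7 now carries four groups: the methyl group, the aldehyde group, N2 and C3. It is a stereocentre, drawn with one configuration.

At the saddle point, N6, N8, N2, C7 and C3 form a ring of five atoms, and the aldehyde's carbonyl group is s-cis to the reacting double bond between C3 and C7. The question for the path: how far have N6-C3 and N2-C7 come at that point?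

A bond's progress is the share made of its change in Wiberg bond order from end to end of the path; the energies, electronic, in the gas phase, at B3LYP-D3(BJ)/def2-SVP, count from the complex of the two partners. The barrier comes to 21.8 kcal/mol, the reaction energy to -10.1 kcal/mol. At the saddle point N6-C3 measures 1.97 Å (bond order 0.47) and N2-C7 measures 2.26 Å (bond order 0.30). At the saddle point the two forming bonds have come 39% of their way on the mean; its class, 434 steps computed alike, has a median of 35%, with eight of ten from 26% to 39%: this step lies at the upper edge of that span, within a point of its end. Up to a reaction energy of -21.0 kcal/mol, their median, these steps make up the more downhill half, with saddle points at a median of 34%; the other half at 37%: in this class the bonds have come less far at the saddle points of the more downhill steps; this step is of the less downhill half. Taken class by class, 87 classes computed alike: the classes' saddle points lie at a median of 27% in the third with the most downhill median reaction energies (-107.9 kcal/mol to -31.5 kcal/mol), 39% in the middle third, 51% in the third at the uphill end (-9.5 kcal/mol to +39.7 kcal/mol); this step's class, at -21.0 kcal/mol, belongs to the middle third; for related steps textbooks know this direction, the more downhill the earlier the saddle point, as the Hammond postulate. In this step's class the bonds have come within 9 points of the class's median in eight of ten or more of the steps: so much to allow for on a next step of the class; less far the more downhill that next step is.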